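What changes in this step, bond by bond, and how far does its barrier depend on the kind of calculation behind it?

Begin with the groups on the reacting atoms in `C[C@H:8]([CH:7]=[CH2:9])[O:4][C:1]#[N:2]>>C/[CH:8]=[CH:7]/[CH2:9][N:2]=[C:1]=[O:4]`. C8 is a stereocentre: it bears a methyl group, a hydrogen, O4 and C7. O4 links C8 to the cyano group, in which C1 is triple-bonded to N2. C7 bears one hydrogen and is double-bonded to C9, a methylene end with two hydrogens.

The step drawn here, read from left to right, is a [3,3]-sigmatropic rearrangement of an allylic cyanate or thiocyanate to an isocyanate or isothiocyanate.

Six atoms take part. Read as a chain, they run from N2 through C1, O4, C8 and C7 to C9, and the two ends of that chain are the atoms that join. One bond forms and one bond breaks. N2-C9 forms, linking the nitrogen of the cyano group to the methylene end. O4-C8 breaks, parting the oxygen from the stereocentre. Four further bonds change their order. C1-O4 rises to a double bond, and N2-C1 drops to a double bond. C8-C7 rises to a double bond, and C7-C9 drops to a single bond. At the saddle point the six reacting atoms form a ring.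

What is new in the product `C/[CH:8]=[CH:7]/[CH2:9][N:2]=[C:1]=[O:4]` is the isocyanate group on C9, with C1 carrying a double bond to N2 and another to O4. C9 now bears N2 and stands between the nitrogen and C7. The new double bond C8-C7 is drawn trans, with the methyl group on C8 and C9 on opposite sides, and C8 now bears that methyl group and one hydrogen.

Electronic energies in the gas phase, barriers from the reactant at its lowest located minimum; both levels on geometries from B3LYP-D3(BJ)/def2-SVP. 13.1 kcal/mol at B3LYP-D3(BJ)/def2-SVP, 11.1 kcal/mol at B3LYP-D3(BJ)/def2-TZVP: this step's barrier moves by -2.0 kcal/mol between the two. Over 165 steps of the class, computed alike, that change has a median of -2.1 kcal/mol; its middle eight tenths run from -2.6 kcal/mol to -0.8 kcal/mol: this step lies inside that span. In eight of ten or more of these steps the class's median, added to the barrier at B3LYP-D3(BJ)/def2-SVP, gave the barrier at B3LYP-D3(BJ)/def2-TZVP to within 1.3 kcal/mol: on a next step of the class computed alike allow for that much. Tried on this step: 11.0 kcal/mol expected, 11.1 kcal/mol found at B3LYP-D3(BJ)/def2-TZVP: off by 0.1 kcal/mol, inside the allowance.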